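Bonds to make and break, going by `CO[B:2](OC)[CH2:4][CH:5]=[CH2:1].[CH2:7]=[O:6]>>CO[B:2](OC)[O:6][CH2:7][CH2:1][CH:5]=[CH2:4]`: C1-C7 and B2-O6 form, C4-B2 breaks. As drawn, from left to right, this step is an allylboration of an aldehyde. The left side has two molecules. The first, `CO[B:2](OC)[CH2:4][CH:5]=[CH2:1]`, is a boron compound: B2 carries two methoxy groups and a three-carbon allyl chain, bound through C4. In that chain C5 and C1 share the double bond, and C1 is the bare methylene end, with no substituent. The second, `[CH2:7]=[O:6]`, is formaldehyde: O6 is double-bonded to C7, and C7 carries two hydrogens and nothing else. The right side has one molecule, `CO[B:2](OC)[O:6][CH2:7][CH2:1][CH:5]=[CH2:4]`, a borate ester. Its boron B2 is bound to three oxygens, O6 and the two methoxy oxygens, and to no carbon. From O6 a four-carbon chain runs through C7, C1 and C5 out to C4, a methylene end. C1-C5 drops to a single bond and C5-C4 rises to a double bond, and the chain's double bond now stands at the end that held boron. O6-C7 drops to a single bond. The level is B3LYP-D3(BJ)/def2-SVP in the gas phase, for geometries and harmonic frequencies too; both reaction energies are taken between the separate, relaxed molecules of the two sides, the reactant side's energy being taken off the product side's; throughout this class two molecules become one. A correction of +4.9 kcal/mol leads from this step's reaction energy of -51.3 kcal/mol in electronic energy to -46.4 kcal/mol with zero-point energy. The correction is a change in zero-point energy, the energy that every vibration keeps even at absolute zero: one molecule made from two has more vibrations than the two had together. Whatever the class, over 22,029 computed steps in which two molecules become one, the largest with 28 non-hydrogen atoms, the middle one of the corrections is +4.5 kcal/mol; four in five stay between +3.4 kcal/mol and +5.6 kcal/mol; where no class is known, add 4.5 kcal/mol to the electronic reaction energy and keep a margin of 1.1 kcal/mol. That margin comes from the classes counted, most of them cycloadditions, and holds less often outside them. +4.0 kcal/mol is the median correction of 98 counted steps of this one class; four in five of them lie from +3.3 kcal/mol to +4.6 kcal/mol; this step's own correction lies over that range. To estimate the reaction energy with zero-point energy of a further step of this class, add 4.0 kcal/mol to its electronic reaction energy and allow 0.7 kcal/mol, that range's farthest reach from its median; what the margin covers is the correction's spread, not the error of a reaction energy. For this step the count of molecules alone leads to -46.8 kcal/mol, the calculation to -46.4 kcal/mol: a gap of 0.4 kcal/mol, inside the count's margin of 1.1 kcal/mol. The class's rule on this step: -51.3 kcal/mol plus 4.0 kcal/mol gives -47.3 kcal/mol, 0.9 kcal/mol from the computed -46.4 kcal/mol, outside the class's margin of 0.7 kcal/mol; of the two the rule by the count of molecules lands nearer.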